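`COC(=O)C[C:4]1=[CH:7][C@H:2](C)[O:8][C:1](=O)[CH2:3]1`

The bonds to break are C3-C1 and C2-O8, and the drawn structures show no new connection between any two atoms. C3-C4 rises to a double bond. C7-C2 rises to a double bond. O8-C1 rises to a double bond. C4-C7 drops to a single bond. The whole change is written `COC(=O)C[C:4]1=[CH:7][C@H:2](C)[O:8][C:1](=O)[CH2:3]1>>COC(=O)C[C:4](/[CH:7]=[CH:2]\C)=[CH2:3].O=[C:1]=[O:8]`.

The reactant, `COC(=O)CC1=C[C@H](C)OC(=O)C1`, is a six-membered lactone ring. With its reacting atoms labelled it is `COC(=O)C[C:4]1=[CH:7][C@H:2](C)[O:8][C:1](=O)[CH2:3]1`. Going round the ring from the carbonyl carbon C1, the atoms are the methylene carbon C3, the alkene carbons C4 and C7, the stereogenic carbon C2 and the ring oxygen O8, which is bonded back to C1. C1 carries a carbonyl oxygen besides its bonds to O8 and C3. C3 carries two hydrogens. C4 carries the one side chain of the ring, a methylene group that ends in a methyl ester. C7 carries one hydrogen. C2 carries a methyl group and one hydrogen, and it is bonded to O8.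

Two molecules come out of the one ring. C1 departs with its carbonyl oxygen and with O8 as carbon dioxide, `O=C=O`. The four remaining ring carbons make up an open chain, the diene `C=C(/C=C\C)CC(=O)OC`, labelled `COC(=O)C[C:4](/[CH:7]=[CH:2]\C)=[CH2:3]`. In that chain C3 is a methylene end, and C4 still holds the side chain with its methyl ester. C7 still holds its one hydrogen and stands between C4 and C2. C2, at the other end of the diene, holds the methyl group and one hydrogen, and it is an alkene carbon in the product. As drawn, the methyl group and C4 stand on the same side of the double bond that ends at C2.

A card of this reaction's class is counted over 55 reactions that we have computed ourselves, each with a path that joins its two ends; each is, as drawn, a retro-hetero-Diels-Alder loss of carbon dioxide from a 3,6-dihydro-2-pyranone to a diene; all of them are computed here along the path that forms the new stereogenic double bond in the (Z) form, and start from a 3,6-dihydro-2-pyranone with groups at position 6 and on the double bond. Energies are electronic energies at ωB97M-V/def2-TZVP//B3LYP-D3(BJ)/def2-SVP in the gas phase; a barrier counts from the minimum at the reactant end of the path. The card's median barrier is 46.4 kcal/mol, and eight of ten of its barriers lie between 42.1 kcal/mol and 50.2 kcal/mol. The card's test on itself: each member is left out in turn and given the median of the others; the mean absolute error is 2.9 kcal/mol, and 31% of the estimates lie within two kcal/mol. Left out in its turn, this reaction is given 46.4 kcal/mol. The barrier from the calculation itself is 46.9 kcal/mol. That lies inside the span of the card's middle eight tenths. The estimate came out 0.5 kcal/mol too low, a miss smaller than the card's mean error of 2.9 kcal/mol. At the saddle point, for C3-C1 the card's middle eight tenths run from 1.72 Å to 1.79 Å, the card's estimate is 1.76 Å, the calculated length 1.75 Å; for C2-O8 the card's middle eight tenths run from 2.19 Å to 2.29 Å, the card's estimate is 2.25 Å, the calculated length 2.28 Å. By how far its bonds have changed, this is a central transition state.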